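`CO[C@@H:3]1[CH2:4][C:8](C(F)(F)F)=[N:1]1>>CO/[CH:3]=[N:1]\[C:8](C(F)(F)F)=[CH2:4]`

`O=C[C@@H:3]1[CH2:4][C:8](C(F)(F)F)=[N:1]1>>O=C/[CH:3]=[N:1]\[C:8](C(F)(F)F)=[CH2:4]`

The pair shown is made of two reactions of a single class: from left to right as drawn, a four-electron ring opening of a 1-azetine each time.

Same in both reactions: the left-hand side is a four-membered ring of one nitrogen and three carbons, and the right-hand side is an open chain. Ring atoms in sequence: N1, C3, C4, C8, then back to N1, with the ring's double bond between C8 and N1. The bond changes are identical for the two members, so I write them down once. C4-C3 breaks, and C3 and C4 end up at opposite ends of the chain, which reads C3, N1, C8, C4. C4-C8 rises to a double bond, with C4 as a methylene end. N1-C3 rises to a double bond as well. C8-N1 drops to a single bond.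

The one group that is changed: the methoxy member has a methoxy group on C3, joined through its oxygen, and the formyl member has a formyl group on C3, joined through its carbon. On the left-hand side, this group stands directly on a ring atom at one end of the bond that breaks. On the right-hand side, it stands directly on the carbon end of the N1-C3 double bond.

Right-hand side less left-hand side, taken between the reactant and the product, each at its lowest located minimum: that is either member's reaction energy; neither kind of energy has structures of its own: structures and harmonic frequencies are those of B3LYP-D3(BJ)/def2-SVP; lower means further towards the negative; at 1.0 kcal/mol or less apart, two reaction energies are too close to call; only the kind of energy changes; level and medium stay B3LYP-D3(BJ)/def2-SVP and the gas phase; zero-point correction means adding, for each molecule, the energy that its harmonic vibrations keep at absolute zero.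

The reaction energies in electronic energy are -15.2 kcal/mol (the methoxy member) and -6.1 kcal/mol (the formyl member); the two differ by 9.1 kcal/mol, with the methoxy member the lower.

The methoxy member has a reaction energy of -15.4 kcal/mol in the zero-point-corrected energy, the formyl member one of -6.7 kcal/mol: a difference of 8.7 kcal/mol, and the methoxy member lies lower.

Subtracting the methoxy member's reaction energy from the formyl member's gives the energy of a formal exchange: the formyl member's reaction forwards, the methoxy member's backwards.

From electronic energy to the zero-point-corrected energy, -0.2 kcal/mol is the shift of the methoxy member's reaction energy and -0.6 kcal/mol that of the formyl member's; that takes the difference from +9.1 kcal/mol to +8.7 kcal/mol: a change of 0.4 kcal/mol.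

For 313 pairs from 264 reactions of the class, by size, reaction energies shift by 0.9 kcal/mol in the median and differences change by 0.2 kcal/mol; eight in ten differences change by no more than 0.3 kcal/mol; for the 232 pairs that can be ranked in electronic energy, the ranking in the zero-point-corrected energy is the same in 228, reversed in none and too close to call in 4; this pair is part of that count.

For one more pair from the class, the difference in electronic energy is kept as the estimate in the zero-point-corrected energy, with 0.3 kcal/mol either way covering eight cases out of ten; of the 232 ranked pairs the ranking survives in 228; the 0.2 kcal/mol of a difference compares with 0.9 kcal/mol for a reaction energy on its own: at least double; the accuracy of the harmonic treatment is not what these counts test.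

This pair's own difference changes by 0.4 kcal/mol between the two settings, outside the rule's 0.3 kcal/mol; and the methoxy member keeps the lower reaction energy from electronic energy to the zero-point-corrected energy.

How often such an estimate holds was counted on some computed cases of the class; for further cases it may hold less often.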